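What barrier and what reaction energy does the step `Fc1ccccc1[C:4]#[N+:2][O-:5].C1CC1[C:8]#[CH:3]>>Fc1ccccc1-[c:4]1[n:2][o:5][c:8](C2CC2)[cH:3]1` have at each level of theory applied to its optimised structures?

The bonds to be made are C4-C3 and O5-C8: C4-C3 forms, and O5-C8 forms. No bond is drawn as breaking outright. C4-N2 and C3-C8 are drawn as triple bonds on the left, and on the right each is a bond of the new ring. That ring has five atoms, C4, N2, O5, C8 and C3. On the left, N2 carries a formal positive charge and O5 a formal negative charge; the right side carries no formal charges. C4 bears the fluorophenyl group, C8 bears the cyclopropyl group, and C3 keeps its hydrogen. The step drawn here, read from left to right, is a 1,3-dipolar cycloaddition of a nitrile oxide to an alkyne.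

The saddle point and the minima on both sides were optimised at B3LYP-D3(BJ)/def2-SVP, and there the reacting atoms of the saddle point form a ring of five atoms. Every other level is a single point on those geometries. What does each of these levels do to the barrier, and how high does the barrier then stand? For this answer, unless something else is named, an energy here is an electronic energy at B3LYP-D3(BJ)/def2-SVP in the gas phase and a barrier is counted from the separated molecules.

Three of the five other levels bear the same functional's name as the geometry's own level, and they come first. For the first of them, with B3LYP-D3(BJ)/def2-SVP as the reference, B3LYP/6-31G(d)//B3LYP-D3(BJ)/def2-SVP gives a barrier, counted from the separated molecules, that is 3.5 kcal/mol higher, in electronic energy in the gas phase (this shift includes the effect of dropping the dispersion correction). For the second, with B3LYP-D3(BJ)/def2-SVP as the reference, B3LYP/def2-SVP//B3LYP-D3(BJ)/def2-SVP gives a barrier, counted from the separated molecules, that is 5.6 kcal/mol higher, in electronic energy in the gas phase. For the third, with B3LYP-D3(BJ)/def2-SVP as the reference, B3LYP-D3(BJ)/def2-TZVP//B3LYP-D3(BJ)/def2-SVP gives a barrier, counted from the separated molecules, that is 2.1 kcal/mol higher, in electronic energy in the gas phase. The remaining two levels each use another functional and another basis set. For the fourth, with B3LYP-D3(BJ)/def2-SVP as the reference, M06-2X/6-311+G(d,p)//B3LYP-D3(BJ)/def2-SVP gives a barrier, counted from the separated molecules, that is 5.5 kcal/mol higher, in electronic energy in the gas phase. For the fifth, with B3LYP-D3(BJ)/def2-SVP as the reference, ωB97X-D/def2-TZVP//B3LYP-D3(BJ)/def2-SVP gives a barrier, counted from the separated molecules, that is 6.1 kcal/mol higher, in electronic energy in the gas phase.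

How high, then, is the barrier at each level, taken in the same order? In the calculation, with the saddle point and the minima on both sides kept as optimised at B3LYP-D3(BJ)/def2-SVP, the barrier in electronic energy above the separated molecules in the gas phase comes to 10.8 kcal/mol at B3LYP-D3(BJ)/def2-SVP, 14.3 kcal/mol at B3LYP/6-31G(d), 16.4 kcal/mol at B3LYP/def2-SVP, 12.9 kcal/mol at B3LYP-D3(BJ)/def2-TZVP, 16.3 kcal/mol at M06-2X/6-311+G(d,p) and 16.9 kcal/mol at ωB97X-D/def2-TZVP.

What remains is the energy of the whole step, from the two reactants to the ring product. On the geometry's own level the step has a reaction energy of -82.9 kcal/mol at B3LYP-D3(BJ)/def2-SVP in the gas phase, in electronic energy, between the separate, relaxed molecules of the two sides. The first single point assigns it a reaction energy of -80.6 kcal/mol at B3LYP/6-31G(d)//B3LYP-D3(BJ)/def2-SVP in the gas phase, in electronic energy, between the separate, relaxed molecules of the two sides. The second assigns it a reaction energy of -76.8 kcal/mol at B3LYP/def2-SVP//B3LYP-D3(BJ)/def2-SVP in the gas phase, in electronic energy, between the separate, relaxed molecules of the two sides. Next comes a reaction energy of -76.3 kcal/mol at B3LYP-D3(BJ)/def2-TZVP//B3LYP-D3(BJ)/def2-SVP in the gas phase, in electronic energy, between the separate, relaxed molecules of the two sides. The fourth single point yields a reaction energy of -83.0 kcal/mol at M06-2X/6-311+G(d,p)//B3LYP-D3(BJ)/def2-SVP in the gas phase, in electronic energy, between the separate, relaxed molecules of the two sides. The fifth closes the series with a reaction energy of -82.7 kcal/mol at ωB97X-D/def2-TZVP//B3LYP-D3(BJ)/def2-SVP in the gas phase, in electronic energy, between the separate, relaxed molecules of the two sides.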